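The groups around the reacting atoms can be read straight off the drawing: `CCC(=O)C[S:6][O:1][CH2:7][C:9]#[CH:2]>>CCC(=O)C[S@:6]([CH:2]=[C:9]=[CH2:7])=[O:1]`. As drawn, from left to right, this step is a [2,3]-sigmatropic rearrangement of a propargylic sulfenate to an allenyl sulfoxide.

In the reactant, S6 carries one carbon substituent, a methylene group, and that methylene is joined to a ketone carbonyl whose other side bears an ethyl group. The second neighbour of S6 is O1, through a single bond. O1 is tied in turn to C7, a methylene carbon with two hydrogens. C7 is joined to C9, the inner carbon of a triple bond, and the outer end of that triple bond is C2, a terminal carbon with one hydrogen. The chain from S6 through O1, C7 and C9 to C2 holds every reacting atom; the ketone, its ethyl group and the methylene beside sulfur are drawn the same on both sides.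

The new bond is C2-S6, which joins the terminal alkyne carbon to sulfur. C7-O1 breaks, and oxygen is then attached to sulfur alone. C9-C7 rises to a double bond, O1-S6 rises to a double bond, and C2-C9 drops from a triple bond to a double bond. At the saddle point the reacting atoms form a ring of five atoms.

In the product, S6 bears a double bond to O1, the methylene on the ketone side and C2, and it is drawn as a stereocentre. C2, C9 and C7 now make up an allene, with C7 as its terminal methylene.

Barriers from the reactant at its lowest located minimum, in electronic energy, in the gas phase, on geometries optimised at B3LYP-D3(BJ)/def2-SVP. Between B3LYP-D3(BJ)/def2-SVP and ωB97M-V/def2-TZVP this step's barrier moves by +1.7 kcal/mol: from 22.9 kcal/mol to 24.6 kcal/mol. Eight of ten of the 65 steps of its class computed alike show a move between 0.0 kcal/mol and +2.8 kcal/mol, with a median of +1.4 kcal/mol: this step lies inside that span. In eight of ten or more of these steps the class's median, added to the barrier at B3LYP-D3(BJ)/def2-SVP, gave the barrier at ωB97M-V/def2-TZVP to within 1.4 kcal/mol: on a next step of the class computed alike allow for that much. On this step itself 22.9 kcal/mol with the median added gives 24.3 kcal/mol, 0.3 kcal/mol from the 24.6 kcal/mol at ωB97M-V/def2-TZVP: within that allowance; taken as it is, the barrier at B3LYP-D3(BJ)/def2-SVP misses that at ωB97M-V/def2-TZVP by 1.7 kcal/mol; this step is itself among the 65 steps counted.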